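Start with what you can read off the drawing. In `CC[N+:9](=[CH2:8])[O-:1]` the ethyl group sits on N9, and N9 also carries O1 and the methylene end C8. N9 bears a formal positive charge and O1 a formal negative one. In `Clc1ccc([C:4]#[CH:6])cc1` the triple bond joins C4 and C6. C4 carries the chlorophenyl ring, with the chlorine para to the alkyne, and C6 carries a hydrogen.

What can these two molecules do? The three atoms C8, N9 and O1 can span the two alkyne carbons, and you have two ways of laying them on. Each way closes a ring of five atoms: C8, N9, O1 and the two alkyne carbons.

The first path goes by the name substituted carbon at oxygen: `CC[N+:9](=[CH2:8])[O-:1].Clc1ccc([C:4]#[CH:6])cc1>>CC[N:9]1[CH2:8][CH:6]=[C:4](c2ccc(Cl)cc2)[O:1]1`. Here C8-C6 forms and O1-C4 forms, and the aryl-bearing carbon ends up bonded to oxygen. The second path goes by the name substituted carbon at carbon: `CC[N+:9](=[CH2:8])[O-:1].Clc1ccc([C:4]#[CH:6])cc1>>CC[N:9]1[CH2:8][C:4](c2ccc(Cl)cc2)=[CH:6][O:1]1`. Here C8-C4 forms and O1-C6 forms, and the aryl-bearing carbon ends up bonded to C8. On either path C8-N9 drops to a single bond and C4-C6 drops from a triple to a double bond.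

Which of the two should have the lower barrier, judging from the structures alone? The forecaster reasoned that C8 would seek the terminal carbon C6. It thought that C6 would have the larger coefficient in the accepting orbital. A bond from C8 to C4 was thought to suffer from the aryl ring on C4 and from a loss of conjugation. The forecaster expected that the small O1 would prefer C4, where the aryl ring should stabilise developing positive character. The forecaster expected that the path with C8-C6 and O1-C4 would have the lower barrier. The forecaster judged that the gap would be moderate. It reasoned that both paths would be concerted and that the aryl group would be weakly polarizing.

The setting, unless another is named: electronic energy, ωB97M-V/def2-TZVP//B3LYP-D3(BJ)/def2-SVP, the gas phase, with a barrier measured from the separated molecules. On the order of the two barriers, the blind forecast that the substituted carbon at oxygen path would have the lower barrier holds: the barrier in electronic energy above the separated molecules at ωB97M-V/def2-TZVP//B3LYP-D3(BJ)/def2-SVP in the gas phase on the substituted carbon at oxygen path, 12.6 kcal/mol, is lower than that on the substituted carbon at carbon path, 14.1 kcal/mol. The blind forecast of 3.0 kcal/mol for the gap by which the substituted carbon at oxygen path would lie below the other, both barriers taken in electronic energy above the separated molecules at ωB97M-V/def2-TZVP//B3LYP-D3(BJ)/def2-SVP in the gas phase, came out 1.5 kcal/mol too large, which counts as a hit.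

With both barriers on the table, walk up to the saddle points and see what the molecules are doing there. What do the two transition states have in common? On both paths the reacting atoms form a ring of five atoms. What distances do you see in the first one? The optimised structure shows 2.10 Å for C8-C6 and 2.27 Å for O1-C4 at the transition state of the substituted carbon at oxygen path. And in the second? Here the calculation finds 2.24 Å for C8-C4 and 1.99 Å for O1-C6 at the transition state of the substituted carbon at carbon path.

Now for the verdict on the two paths. The substituted carbon at oxygen path is favoured over the substituted carbon at carbon path, of the paths computed. In numbers, the barrier in electronic energy above the separated molecules at ωB97M-V/def2-TZVP//B3LYP-D3(BJ)/def2-SVP in the gas phase of the substituted carbon at oxygen path lies 1.5 kcal/mol below that of the substituted carbon at carbon path.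

What sets the two transition states apart? Begin with how far the forming bonds have come. By bond order is meant the Wiberg bond order in the IAO basis, at B3LYP-D3(BJ)/def2-SVP. The mean share of their change in bond order that the two forming bonds have made at the transition state of the substituted carbon at carbon path, 32%, and that at the transition state of the substituted carbon at oxygen path, 31%, are about the same. Do the two new bonds keep pace with each other within each path? The synchronicity at the transition state of the substituted carbon at carbon path, 0.95, is larger than that at the transition state of the substituted carbon at oxygen path, 0.75. Now take the bonds one path at a time. At the transition state of the substituted carbon at oxygen path, O1-C4 is less advanced than C8-C6. Turning to the rival, O1-C6 and C8-C4 are about equally far along at the transition state of the substituted carbon at carbon path. And where along each path does the saddle point stand? The transition state is early in both paths.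

Now look past the saddle points to the two products, `CCN1CC=C(c2ccc(Cl)cc2)O1` and `CCN1CC(c2ccc(Cl)cc2)=CO1`, each with its five-membered ring and with oxygen bonded to nitrogen. The reaction energy in electronic energy between the separate, relaxed molecules of the two sides at ωB97M-V/def2-TZVP//B3LYP-D3(BJ)/def2-SVP in the gas phase on the substituted carbon at oxygen path, -50.8 kcal/mol, is lower than that on the substituted carbon at carbon path, -49.2 kcal/mol. Finally, compare a second pair of barriers: the barrier in electronic energy above the separated molecules at B3LYP-D3(BJ)/def2-SVP in the gas phase on the substituted carbon at oxygen path, 6.8 kcal/mol, is lower than that on the substituted carbon at carbon path, 9.4 kcal/mol.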